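The forecaster thought of this step as a swap across four atoms, with no catalyst and no ionic intermediate on the way. Partner A is `N[OH:6]`, which bears H6 and O6, and partner B is `C=[CH:8][C:2](N)=O`, which bears C2 and C8. The products are `N[O:6][C:2](N)=O` and `C=[CH2:8]`. Two bonds break and two form: O6-H6 and C2-C8 break, C2-O6 and C8-H6 form.

The forecaster reasoned that H6 and O6 would have to move in one motion across a ring of C2, C8, H6 and O6. It pictured H6 sitting between O6 and C8 while C2 and O6 came together, with the orbitals pointing in awkward directions. The forecaster argued that this ring should be the main cost of the step. It thought the carbonyl on C2 would make that carbon electrophilic. It expected O6 to begin bonding to C2 before the old carbon-carbon bond had gone, and that this would give the step its one real help. The forecaster judged that C8 would be a poor leaving group unless H6 arrived with it, so that both halves of the exchange should move forward together. The forecaster reasoned that a new carbon-oxygen and carbon-hydrogen bond should roughly balance the lost carbon-carbon and oxygen-hydrogen bonds, and that the transition state should therefore sit near the middle. It also guessed a figure for the barrier and one each for the stretched C2-C8 and O6-H6 bonds.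

Now to the calculation. The level is M06-2X/def2-TZVP//B3LYP-D3(BJ)/def2-SVP in the gas phase and the energies are given in electronic energy, unless something else is named; a barrier is counted from the separated molecules. The optimised saddle point has a single imaginary frequency of 1252i cm-1. Next comes the motion at that point. O6-H6 makes up 52% of the stretching of the four forming and breaking bonds in the imaginary mode, and C8-H6 makes up 44% of the stretching of the four forming and breaking bonds in the imaginary mode.

A synthetic chemist also wants to know how the two partners meet. Of the two ways their orbitals can pair up, the gap from the HOMO of partner B to the LUMO of partner A at B3LYP-D3(BJ)/def2-SVP, 8.5 eV, is larger than the gap from the HOMO of partner A to the LUMO of partner B at B3LYP-D3(BJ)/def2-SVP, 5.6 eV. The levels behind that gap are the HOMO of partner A at -6.8 eV at B3LYP-D3(BJ)/def2-SVP and the LUMO of partner B at -1.2 eV at B3LYP-D3(BJ)/def2-SVP.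

The climb can be split by partner. The 45.5 kcal/mol of electronic energy to distort partner A, the 55.7 kcal/mol of electronic energy to distort partner B and the electronic interaction energy of -38.8 kcal/mol between them add up to the barrier of 62.4 kcal/mol in electronic energy above the separated molecules at B3LYP-D3(BJ)/def2-SVP in the gas phase.

How high is the step on each method? In the calculation, on the geometries optimised at B3LYP-D3(BJ)/def2-SVP, the saddle point's and those of the minima on both sides, the barrier in electronic energy above the separated molecules in the gas phase comes to 62.4 kcal/mol at B3LYP-D3(BJ)/def2-SVP, 73.4 kcal/mol at ωB97M-V/def2-TZVP and 75.0 kcal/mol at M06-2X/def2-TZVP. The blind forecast of 66.0 kcal/mol for the barrier in electronic energy above the separated molecules at M06-2X/def2-TZVP//B3LYP-D3(BJ)/def2-SVP in the gas phase came out 9.0 kcal/mol too low.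

Across the whole step, the calculation has a -6.3 kcal/mol reaction energy in electronic energy between the separate, relaxed molecules of the two sides at M06-2X/def2-TZVP//B3LYP-D3(BJ)/def2-SVP in the gas phase.

Now the geometry, beginning with the bonds that break. The optimised structures have O6-H6 at 0.97 Å at the reactant end of the path and O6-H6 at 1.36 Å at the transition state. The forecast of 1.30 Å for O6-H6 came out 0.06 Å too short, which counts as a hit.

Partner B's carbon skeleton comes next, with C2-C8 at 1.50 Å at the reactant end of the path and C2-C8 at 2.00 Å at the transition state. The forecast of 2.05 Å for C2-C8 came out 0.05 Å too long, which counts as a hit.

The two bonds that form stand at C8-H6 at 1.26 Å and C2-O6 at 2.06 Å. Their finished values are C8-H6 at 1.09 Å at the product end of the path and C2-O6 at 1.38 Å.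

Bond lengths alone make a poor yardstick across four different bonds, so bond orders and charges come in here. The charges are IAO charges and the bond orders are of Wiberg's kind, in the IAO basis, at B3LYP-D3(BJ)/def2-SVP. Two atoms are worth a look for their charges. The path has C2 with a charge of 0.42 e at the reactant end of the path and C2 with a charge of 0.53 e at the transition state. For the carbon that receives the hydrogen, the path has C8 with a charge of -0.17 e at the reactant end of the path and C8 with a charge of -0.31 e at the transition state.

On the bonds that break, O6-H6 stands at 66% of its change in bond order, and C2-C8 stands at 62% of its change in bond order. On the bonds that form, C8-H6 stands at 54% of its change in bond order, and C2-O6 stands at 30% of its change in bond order. On average the four forming and breaking bonds stand at 53% of their change in bond order. The structure has a synchronicity of 0.85 at the transition state. Along the path the bonds change in one stage. As for the place of the transition state on the path, the blind forecast that the transition state would be central holds: the transition state is central.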